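`[H]/N=[CH:3]\[NH:2]C/[C:7](N)=[CH:9]/N`

Notes on this step, for later. Start with what sits where. C3 carries an imine nitrogen and is bonded to N2. N2 keeps one hydrogen and reaches C7 through a methylene carbon. C7 bears an amino group and is double-bonded to C9, which bears an amino group of its own. As drawn, the reaction is `[H]/N=[CH:3]\[NH:2]C/[C:7](N)=[CH:9]/N>>[H]/N=[CH:3]\[CH:9](N)[C:7]1(N)C[NH:2]1`. Two bonds form, C3-C9 and N2-C7, while N2-C3 breaks and C7-C9 drops to a single bond. In the product C3 is bonded to C9, and N2 closes a three-membered ring with C7 and the methylene carbon. All of this touches the four atoms C3, N2, C7 and C9.

From the structures one would expect C9 to be the nucleophile. The amino group on C7 should push electron density through the double bond toward it. C3 should serve as the electrophile, with its imine nitrogen able to accept the incoming pair. The forecaster reasoned that C3-C9 would develop first. After that the imine nitrogen on C3 should expel N2, so N2-C3 would break next. N2 should then close onto C7 in a final ring closure. The forecaster thought that the forming three-membered ring and the charge separation along the path would make the barrier high. The transition state should lie near the middle of the path. The forecaster concluded that the path would run in two stages through one saddle: bond formation at carbon, then nitrogen migration with ring closure.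

Now to the path. What follows is electronic energy at B3LYP-D3(BJ)/def2-SVP in the gas phase wherever nothing else is named, with each barrier counted from the minimum at the reactant end of the path. Bond orders are Wiberg bond orders in the IAO basis. The atoms to keep an eye on are C3, C9 and N2. Take C3-C9 and N2-C3 against N2-C7: at 50% of the stretch of the path in which the bonds change the electronic energy at B3LYP-D3(BJ)/def2-SVP in the gas phase is 66.1 kcal/mol above the minimum at the reactant end of the path, with C3-C9 at 1.67 Å (bond order 0.71), N2-C7 at 2.25 Å (0.10), N2-C3 at 1.74 Å (0.71).

Where does the transition state lie? The transition state comes at 57% of the stretch of the path in which the bonds change. The blind forecast that the transition state would be central holds: judged by how far the bond changes have come, the transition state is central.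

How high is the saddle? Here the calculation finds a 69.5 kcal/mol barrier in electronic energy above the minimum at the reactant end of the path at B3LYP-D3(BJ)/def2-SVP in the gas phase. Beside that stands a 69.8 kcal/mol barrier in electronic energy above the minimum at the reactant end of the path at ωB97M-V/def2-TZVP//B3LYP-D3(BJ)/def2-SVP in the gas phase. On the height, the blind forecast of 48.0 kcal/mol for the barrier in electronic energy above the minimum at the reactant end of the path at B3LYP-D3(BJ)/def2-SVP in the gas phase came out 21.5 kcal/mol too low.

Do the bonds change together or one after the other? Along the path N2-C7 lags behind C3-C9. As to the two bonds at N2, the blind forecast that N2-C3 would change before N2-C7 along the path has the numbers leaning its way: the bond orders put N2-C3 ahead, though it does not lead by enough on every measure for a firm call. The forecast that the path would run in two stages does not hold: the path runs in one stage.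

Look again at C3-C9, N2-C7 and N2-C3: at 98% of the stretch of the path in which the bonds change the electronic energy at B3LYP-D3(BJ)/def2-SVP in the gas phase is 41.5 kcal/mol above the minimum at the reactant end of the path, with C3-C9 at 1.52 Å (bond order 0.97), N2-C7 at 1.64 Å (0.80), N2-C3 at 2.49 Å (0.04). At 98% of that stretch the path is not yet at its end: the energy there lies 12.5 kcal/mol above the minimum at the product end of the path. The step comes with a reaction energy of 29.0 kcal/mol in electronic energy between the minima at the two ends of the path at B3LYP-D3(BJ)/def2-SVP in the gas phase.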